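I read the structures before anything else. The reactants are `[H]/[N:9]=[C:3]1/CO1` and `C[O:8][CH2:1][CH3:6]`. C3 sits in a three-membered ring with a methylene group and a ring oxygen, and it carries the exocyclic double bond to N9. N9 bears one hydrogen. In the ether, O8 holds a methyl group on one side and C1 on the other. C1 is a methylene group, and C6 beside it is the methyl carbon that carries H6.

Now the products: `C[O:8][C:3]1([NH2:9])CO1` and `[CH2:6]=[CH2:1]`. I list the changes. N9-H6 forms. C3-O8 forms. C6-H6 breaks. C1-O8 breaks. C1-C6 rises to a double bond. C3-N9 drops to a single bond. The reacting atoms N9, H6, C6, C1, O8 and C3 make a ring of six atoms at the saddle point.

What would one expect from the drawings alone? The forecaster reasoned that turning C3 into a tetrahedral centre should ease the step. It reasoned that cleaving a neutral ether at oxygen and at an unactivated methyl hydrogen should cost much, and it expected a barrier to suit. The forecaster thought nitrogen should take up hydrogen readily, and that the new bond to H6 should steady the charge arising as the carbon-oxygen bond stretches. It expected O8 to stay tied to C1 for long, so that the bond to C3 should be long and the bond to H6 the further along.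

The saddle point and the energies are the RGD1 data set's: electronic energies at B3LYP-D3/TZVP in the gas phase, each side as the set optimised it, each molecule on its own. The set assigned the saddle point to this reaction with a trained classifier and reports no path followed from it at a DFT level. Bond orders (Wiberg, IAO basis) and IAO charges are ours, at B3LYP-D3(BJ)/def2-SVP on the set's geometries.

How long are the four bonds? The calculation gives N9-H6 at 1.34 Å and C3-O8 at 1.79 Å and C6-H6 at 1.38 Å and C1-O8 at 1.84 Å at the transition state. On the bond to hydrogen: the forecast of 1.35 Å for N9-H6 was 0.01 Å too long, which counts as a hit. On the bond to oxygen: the forecast of 1.95 Å for C3-O8 was 0.16 Å too long.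

How far has each bond come? For the two forming bonds, N9-H6 has made 46% of its change in bond order, and C3-O8 has made 47% of its change in bond order. On these two bonds: the blind forecast that N9-H6 would be further along than C3-O8 at the transition state stays open: the calculation does not settle it. For the two breaking bonds, C6-H6 and C1-O8 are about equally far along at the transition state. I also note that this is a central transition state, and the calculation gives a synchronicity of 0.97 at the transition state.

Where does charge sit in the ring? The calculation gives C3 with a charge of 0.45 e at the transition state and N9 with a charge of -0.54 e.

How high is the climb? The calculation gives a barrier of 60.6 kcal/mol above the separate reactants. On that height: the blind forecast of 42.0 kcal/mol for the barrier was 18.6 kcal/mol too low. How do the two sides compare? The calculation gives a reaction energy that comes to -0.8 kcal/mol. For the way back it gives a reverse barrier of 61.4 kcal/mol above the separate products.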